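What has to happen to the bonds in `Cc1ccc(/[CH:3]=[CH:4]/[CH:5]=[CH:1]\[CH:8]=[CH2:6])cc1>>Cc1ccc([C@H:3]2[CH2:6][CH:8]=[CH:1][CH:5]=[CH:4]2)cc1`, and how high is the barrier of this step?

One bond has to be made, C6-C3, and five others change their order along the chain that links C6 to C3. As drawn, from left to right, this step is a 6 pi electrocyclic ring closure.

Start with the reactant. It is a single neutral molecule, and its reacting part is an open chain of six carbon atoms, running C3, C4, C5, C1, C8, C6. Three double bonds alternate with two single bonds along that chain: C4-C3, C1-C5 and C6-C8 are drawn double, while C5-C4 and C8-C1 are drawn single.

The two ends of the chain carry different things. C6 is a methylene end with two hydrogens and one neighbour in the chain, C8. C3 carries one hydrogen and an aryl group, a benzene ring with a methyl group para to the chain. C4, C5, C1 and C8 each carry one hydrogen. As drawn, C4 and C8 stand cis across C1-C5, and the aryl group and C5 stand trans across C4-C3.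

Now the changes. The new bond C6-C3 joins the two ends of the chain. C8-C1 rises to a double bond, and so does C5-C4. C6-C8, C1-C5 and C4-C3 each drop to a single bond. Every hydrogen stays on the carbon that held it in the reactant.

The product, `Cc1ccc([C@@H:3]2[CH:4]=[CH:5][CH:1]=[CH:8][CH2:6]2)cc1`, is an isomer of the reactant, and what is new in it is a six-membered carbon ring with two double bonds. C3 now has four single bonds, to its hydrogen, the aryl group, C4 and C6, and it is a stereocentre, drawn as one mirror form. C6 is now a ring methylene.

Both barriers count from the reactant at its lowest located minimum, at B3LYP-D3(BJ)/def2-SVP, with geometries and harmonic frequencies of that level, as an ideal gas at 298.15 K and 1 atm; in this class one molecule passes through the saddle point. From electronic to Gibbs free energy a barrier adds three changes: zero-point energy, thermal enthalpy, and entropy times minus the temperature. In electronic energy 28.3 kcal/mol, in free energy 28.5 kcal/mol: this reaction's correction comes to +0.2 kcal/mol. One molecule keeps its translation and nearly all its rotation: the entropy term alone comes to +1.2 kcal/mol. 173 reactions of the class are counted: their median correction is +0.8 kcal/mol, and four of five run from 0.0 kcal/mol to +1.3 kcal/mol; here it lies inside that range. For a further reaction of the class: its electronic barrier plus 0.8 kcal/mol, margin 0.8 kcal/mol: enough in at least four of five counted reactions. 28.3 kcal/mol plus 0.8 kcal/mol makes 29.1 kcal/mol; computed: 28.5 kcal/mol; the gap, 0.6 kcal/mol, lies inside the margin.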